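Start with what can be checked on the drawing, and ask what stands on each reacting atom. The step as drawn is `C[S@+:4]([CH2:3][CH:2]=[CH2:9])[CH-:7]c1ccc(C#N)cc1>>C[S:4][C@@H:7](c1ccc(C#N)cc1)[CH2:9][CH:2]=[CH2:3]`. S4 carries a formal positive charge and three carbon groups: a methyl group, the methylene C3 and C7. C7 carries the formal negative charge, one hydrogen and a benzene ring with a cyano group in the para position. C3 is joined to C2, and C2 is joined by a double bond to the terminal methylene C9.

As drawn, from left to right, this step is a [2,3]-sigmatropic rearrangement of an allylic sulfonium or ammonium ylide.

What has to change? Compare the two sides. C9-C7 forms and C3-S4 breaks. C2-C3 rises to a double bond, and C9-C2 drops to a single bond. On the right, S4 is a neutral sulfur that holds the methyl group and C7, and C7 holds S4, C9, the ring and one hydrogen.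

The drawing gives no energies, so two questions are open. How high is the saddle point between these structures, and how much of that number belongs to the level at which it is quoted? The saddle point and the minima on both sides were optimised at B3LYP-D3(BJ)/def2-SVP, and each other level here is a single point on those geometries. The level is B3LYP-D3(BJ)/def2-SVP in the gas phase, the energies are given in electronic energy and a barrier is counted from the reactant at its lowest located minimum, unless something else is named.

What does the geometry's own level say? The calculation finds a 5.4 kcal/mol barrier above the reactant at its lowest located minimum, in electronic energy at B3LYP-D3(BJ)/def2-SVP in the gas phase. Can that number be quoted with its level left out? The single points have to be heard. The first of them comes to a 9.1 kcal/mol barrier above the reactant at its lowest located minimum, in electronic energy at M06-2X/6-31G(d)//B3LYP-D3(BJ)/def2-SVP in the gas phase. The second comes to a 9.9 kcal/mol barrier above the reactant at its lowest located minimum, in electronic energy at ωB97X-D/def2-SVP//B3LYP-D3(BJ)/def2-SVP in the gas phase.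

What about the other end of the path, the product measured against the reactant? The geometry's own level yields a -45.0 kcal/mol reaction energy between the reactant and the product, each at its lowest located minimum, in electronic energy at B3LYP-D3(BJ)/def2-SVP in the gas phase. The first single point gives a -52.0 kcal/mol reaction energy between the reactant and the product, each at its lowest located minimum, in electronic energy at M06-2X/6-31G(d)//B3LYP-D3(BJ)/def2-SVP in the gas phase. The second gives a -51.2 kcal/mol reaction energy between the reactant and the product, each at its lowest located minimum, in electronic energy at ωB97X-D/def2-SVP//B3LYP-D3(BJ)/def2-SVP in the gas phase.

One demand remains: what separates each single-point barrier from the barrier at the geometry's own level? Taking the levels in the same order, in electronic energy in the gas phase, the change from B3LYP-D3(BJ)/def2-SVP to M06-2X/6-31G(d)//B3LYP-D3(BJ)/def2-SVP raises the barrier, counted from the reactant at its lowest located minimum, by 3.7 kcal/mol. Then, in electronic energy in the gas phase, the change from B3LYP-D3(BJ)/def2-SVP to ωB97X-D/def2-SVP//B3LYP-D3(BJ)/def2-SVP raises the barrier, counted from the reactant at its lowest located minimum, by 4.5 kcal/mol.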